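`C[C@@H:4]1[CH:8]=[C:5](C(F)(F)F)[CH2:9][O:2][C:1]1=O>>C/[CH:4]=[CH:8]/[C:5](C(F)(F)F)=[CH2:9].O=[C:1]=[O:2]`

`CC(=O)[C:5]1=[CH:8][C@H:4](C)[C:1](=O)[O:2][CH2:9]1>>CC(=O)[C:5](/[CH:8]=[CH:4]/C)=[CH2:9].O=[C:1]=[O:2]`

One class holds both reactions shown: taken from left to right as drawn, either one is a retro-hetero-Diels-Alder loss of carbon dioxide from a 3,6-dihydro-2-pyranone to a diene.

Both reactions share one skeleton of reacting atoms. On the left-hand side of each stands a single molecule, a ring of six atoms in the sequence C1, O2, C9, C5, C8, C4, closed by the C4-C1 bond. C1 is the carbonyl carbon of the ring, O2 the ring oxygen and C9 a methylene carbon, and C4 bears a methyl group. On the right-hand side of each stand two molecules: an open-chain diene built on the four carbons C4, C8, C5 and C9, and carbon dioxide, which contains C1 and O2. Two bonds break, C4-C1 and C9-O2, and the ring is gone. C4-C8, C5-C9 and O2-C1 each rise to a double bond, and C8-C5 drops to a single bond. The one group that is changed is the group on C5: the trifluoromethyl member has a trifluoromethyl group there, the acetyl member an acetyl group. On both sides of each reaction this group stands on C5, an atom whose bonds to C8 and C9 change, and C5 is next to C9, one end of the broken C9-O2 bond.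

Neither the level nor the medium changes: each number is a reaction energy at B3LYP-D3(BJ)/def2-SVP in the gas phase; reactants and products keep the structures optimised at B3LYP-D3(BJ)/def2-SVP, where their harmonic frequencies are computed as well; two reaction energies within 1.0 kcal/mol of each other are too close to call; otherwise the more negative one is named as the lower; a reaction energy is, for both members, the difference between the separate, relaxed molecules of the two sides, left-hand side subtracted from right-hand side; in the free energies the temperature is 298.15 K and each molecule is an ideal gas at 1 atm; two product molecules have more free motion than the one reactant had, and only the free energy counts that gain of entropy. In electronic energy the trifluoromethyl member shows a reaction energy of 0.5 kcal/mol, the acetyl member one of 4.1 kcal/mol; the trifluoromethyl member's reaction energy is the lower of the two, by 3.6 kcal/mol. The trifluoromethyl member has a reaction energy of -14.1 kcal/mol in free energy, the acetyl member one of -10.9 kcal/mol; the trifluoromethyl member's reaction energy is the lower of the two, by 3.2 kcal/mol. On paper, the acetyl member's reaction forwards and the trifluoromethyl member's backwards add up to an exchange, whose energy is the acetyl member's reaction energy less the trifluoromethyl member's. The trifluoromethyl member's reaction energy shifts by -14.6 kcal/mol between electronic energy and free energy; the acetyl member's shifts by -15.0 kcal/mol; that takes the difference from +3.6 kcal/mol to +3.2 kcal/mol: a change of 0.4 kcal/mol. The count for this class covers 300 pairs built from 247 reactions: the median shift of a reaction energy is 14.4 kcal/mol in size, the median change of a difference 0.5 kcal/mol; eight in ten differences change by 1.2 kcal/mol or less; of 215 pairs with a lower member in electronic energy, that member is still the lower in free energy in 176, the other one in 1, and the call is too close in 38; that count includes this pair. Looking ahead to the next pair of this class, take the difference as it stands in electronic energy and use that value in free energy: eight pairs out of ten stay within 1.2 kcal/mol; of the 215 ranked pairs the ranking survives in 176; the 0.5 kcal/mol of a difference compares with 14.4 kcal/mol for a reaction energy on its own: at least double; the accuracy of the harmonic treatment is not what these counts test. For this pair the rule is off by 0.4 kcal/mol, a miss within the 1.2 kcal/mol that covers eight pairs in ten; in electronic energy as in free energy, the lower reaction energy belongs to the trifluoromethyl member.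

How often such an estimate holds was counted on some computed cases of the class; for further cases it may hold less often.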